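The drawing of this step carries an imine at one end of an open chain and a primary amine near the other: `[H]/[N:4]=[CH:9]/C(O)C[CH:1]([NH2:5])[CH2:7]O>>[H]/[N:5]=[CH:1]/CC(O)[CH:9]([NH2:4])[CH2:7]O`. The steps of its class are taken from two public data sets and computed anew: those in which the same pattern of bonds between the same elements forms, breaks and changes in order. In the reactant, C9 is the imine carbon. It bears one hydrogen, a double bond to N4, and a single bond to a carbon with a hydroxyl group. N4 carries one hydrogen of its own. The carbon with the hydroxyl group is joined to a methylene group, and the methylene group is joined to C1. C1 bears one hydrogen, the amino nitrogen N5 and C7. N5 carries two hydrogens, and one of them is H5. C7 is the carbon of a hydroxymethyl group, with two hydrogens and a hydroxyl group of its own. Reactant and product are both neutral, and the drawing shows a formal charge on no atom. Both oxygens stay as they are: neither has a bond on the list of changes. Two bonds form, two break and two change order. C1-C7 breaks and C7-C9 forms, so the hydroxymethyl group passes from C1 to C9. N5-H5 breaks and N4-H5 forms, so H5 passes from the amino nitrogen to the imine nitrogen. C1-N5 rises to a double bond, and C9-N4 drops to a single bond. At the saddle point the reacting atoms C1, C7, C9, N4, H5 and N5 form a ring of six atoms. In the product the imine stands at N5: C1 now bears one hydrogen, the double bond to N5 and the methylene group, while C9 bears one hydrogen, the hydroxymethyl group, the amino nitrogen N4 and the carbon with the hydroxyl group. Both barriers are electronic energies in the gas phase, counted from the minimum at the reactant end of the path, on geometries from B3LYP-D3(BJ)/def2-SVP. This step's barrier reads 67.9 kcal/mol at B3LYP/def2-SVP and 65.8 kcal/mol at B3LYP-D3(BJ)/def2-SVP, a move by -2.1 kcal/mol. That move has a median of -0.8 kcal/mol in its class (42 steps computed alike) and runs from -2.1 kcal/mol to +0.1 kcal/mol in eight of ten: this step lies at the lower edge of that span. The barrier at B3LYP/def2-SVP with the class's median added came within 1.3 kcal/mol of the barrier at B3LYP-D3(BJ)/def2-SVP in eight of ten or more of these steps: allow for as much on a next step of the class. For this step too the sum came within the allowance: 67.1 kcal/mol, 1.3 kcal/mol from its barrier at B3LYP-D3(BJ)/def2-SVP; taken as it is, the barrier at B3LYP/def2-SVP misses that at B3LYP-D3(BJ)/def2-SVP by 2.1 kcal/mol; this step is one of the 42 steps counted.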